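`FC(F)(F)[C@H:5]([CH2:8][CH:7]=[CH2:6])[C:9](C(F)(F)F)=[CH2:1]`

Take the six atoms C1, C9, C5, C8, C7 and C6: at the saddle point of this step they make up the ring of reacting atoms, and its shape is a chair. Keep them in front of you as you read the step as drawn: `FC(F)(F)[C@H:5]([CH2:8][CH:7]=[CH2:6])[C:9](C(F)(F)F)=[CH2:1]>>FC(F)(F)/[CH:5]=[C:9](/C(F)(F)F)[CH2:1][CH2:6][CH:7]=[CH2:8]`. What can you read off the left side? C1 is a methylene end, doubly bonded to C9. C9 carries a trifluoromethyl group and is joined to C5. C5 carries the other trifluoromethyl group and a hydrogen, and it is joined to C8. C8 is joined to C7, and C7 is doubly bonded to C6. And going across to the right side? C6-C1 forms and C8-C5 breaks. C5-C9 rises to a double bond, C7-C8 rises to a double bond, C6-C7 drops to a single bond and C9-C1 drops to a single bond. As drawn, from left to right, this step is a Cope rearrangement.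

The saddle point and the minima on both sides were optimised at B3LYP-D3(BJ)/def2-SVP, and every other level you meet here is a single point on those geometries. So two questions are open. How high is the barrier at the geometry's own level? And how far does each number differ from one level to another? Before any number, take the convention: unless something else is named, an energy here is an electronic energy at B3LYP-D3(BJ)/def2-SVP in the gas phase and a barrier is counted from the reactant at its lowest located minimum.

How high, then? The calculation finds a 28.8 kcal/mol barrier at B3LYP-D3(BJ)/def2-SVP in the gas phase, in electronic energy, above the reactant at its lowest located minimum. For the two sides of the step you get a reaction energy of 1.7 kcal/mol at B3LYP-D3(BJ)/def2-SVP in the gas phase, in electronic energy, between the reactant and the product, each at its lowest located minimum.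

Stay with that basis set and take B3LYP/def2-SVP. What does it give? The step comes out with a 30.1 kcal/mol barrier at B3LYP/def2-SVP//B3LYP-D3(BJ)/def2-SVP in the gas phase, in electronic energy, above the reactant at its lowest located minimum. Beside it stands a reaction energy of 1.2 kcal/mol at B3LYP/def2-SVP//B3LYP-D3(BJ)/def2-SVP in the gas phase, in electronic energy, between the reactant and the product, each at its lowest located minimum. Going from B3LYP-D3(BJ)/def2-SVP to B3LYP/def2-SVP//B3LYP-D3(BJ)/def2-SVP, in electronic energy in the gas phase, raises the barrier, counted from the reactant at its lowest located minimum, by 1.3 kcal/mol.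

Which basis set comes next? Take B3LYP/6-31G(d). The step now shows a 29.0 kcal/mol barrier at B3LYP/6-31G(d)//B3LYP-D3(BJ)/def2-SVP in the gas phase, in electronic energy, above the reactant at its lowest located minimum. You can read off a reaction energy of 0.8 kcal/mol at B3LYP/6-31G(d)//B3LYP-D3(BJ)/def2-SVP in the gas phase, in electronic energy, between the reactant and the product, each at its lowest located minimum as well. Going from B3LYP-D3(BJ)/def2-SVP to B3LYP/6-31G(d)//B3LYP-D3(BJ)/def2-SVP, in electronic energy in the gas phase, moves the barrier, counted from the reactant at its lowest located minimum, by 0.2 kcal/mol: the two values count as about the same.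

Two other names remain on your list. What about ωB97X-D/def2-SVP? Here the calculation arrives at a 32.0 kcal/mol barrier at ωB97X-D/def2-SVP//B3LYP-D3(BJ)/def2-SVP in the gas phase, in electronic energy, above the reactant at its lowest located minimum. Write down a reaction energy of 2.0 kcal/mol at ωB97X-D/def2-SVP//B3LYP-D3(BJ)/def2-SVP in the gas phase, in electronic energy, between the reactant and the product, each at its lowest located minimum next to it. Going from B3LYP-D3(BJ)/def2-SVP to ωB97X-D/def2-SVP//B3LYP-D3(BJ)/def2-SVP, in electronic energy in the gas phase, raises the barrier, counted from the reactant at its lowest located minimum, by 3.2 kcal/mol.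

Finally, take M06-2X/def2-TZVP. The step has a 32.3 kcal/mol barrier at M06-2X/def2-TZVP//B3LYP-D3(BJ)/def2-SVP in the gas phase, in electronic energy, above the reactant at its lowest located minimum. For its two sides you find a reaction energy of 2.2 kcal/mol at M06-2X/def2-TZVP//B3LYP-D3(BJ)/def2-SVP in the gas phase, in electronic energy, between the reactant and the product, each at its lowest located minimum. Going from B3LYP-D3(BJ)/def2-SVP to M06-2X/def2-TZVP//B3LYP-D3(BJ)/def2-SVP, in electronic energy in the gas phase, raises the barrier, counted from the reactant at its lowest located minimum, by 3.5 kcal/mol.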